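What has to change in `CC[C:9]#[N+:2][O-:8].C[N:3](C)/[CH:7]=[CH:1]/C=O>>CC[C:9]1=[N:2][O:8][C@@H:1](C=O)[C@@H:7]1[N:3](C)C`, and how does the barrier of this step depend on the kind of calculation?

Two bonds have to be made, C9-C7 and O8-C1, and two drawn multiple bonds have to give way, C9-N2 and C7-C1. The step drawn here, read from left to right, is a 1,3-dipolar cycloaddition of a nitrile oxide to an alkene.

Take the nitrile oxide, `CC[C:9]#[N+:2][O-:8]`, from one end to the other. An ethyl group sits on C9, a triple bond joins C9 to N2, and N2 carries the formal positive charge. O8 is bonded to N2 and carries the formal negative charge. The two ends of this chain, C9 and O8, are the atoms that take up the new bonds.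

The alkene, `C[N:3](C)/[CH:7]=[CH:1]/C=O`, is an aldehyde with a carbon-carbon double bond between C7 and C1. C7 bears a hydrogen and, through N3, the dimethylamino group. C1 bears a hydrogen and the aldehyde group. These two groups are drawn trans across the double bond.

In the step, C7-C1 drops to a single bond and C9-N2 drops to a double bond. At the saddle point the reacting atoms C9, N2, O8, C1 and C7 form a ring of five, and N3 stands outside it.

The product, `CC[C:9]1=[N:2][O:8][C@@H:1](C=O)[C@@H:7]1[N:3](C)C`, has a new five-membered ring, closed by C9-C7 and O8-C1, and its formal charges are gone. The ring keeps the ethyl group on C9, the dimethylamino group on C7 and the aldehyde group on C1.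

Counted from the separated molecules: electronic energies, gas phase, geometries from B3LYP-D3(BJ)/def2-SVP throughout. This step's barrier is 15.4 kcal/mol at B3LYP-D3(BJ)/def2-SVP and 19.6 kcal/mol at ωB97M-V/def2-TZVP: it moves by +4.2 kcal/mol. In its class, 1,455 steps computed alike, the same change comes to +4.9 kcal/mol in the median and to between +3.8 kcal/mol and +5.7 kcal/mol in eight of ten: this step lies inside that span. The barrier at B3LYP-D3(BJ)/def2-SVP with the class's median added came within 1.1 kcal/mol of the barrier at ωB97M-V/def2-TZVP in eight of ten or more of these steps: allow for as much on a next step of the class. For this step the sum is 20.3 kcal/mol and the barrier at ωB97M-V/def2-TZVP 19.6 kcal/mol: 0.7 kcal/mol apart, within the allowance; with nothing added the two barriers lie 4.2 kcal/mol apart; this step is one of the 1,455 steps counted.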